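On seeing `O([c:1]1c(cc[c:4]([cH:5]1)C)C)Cc1ccccc1/C(c1nocc1)=N\OC.[CH3:6]>>c1onc(c1)/C(c1c(cccc1)CO[C:1]1=C(C=C[C:4]([C@@H:5]1[CH3:6])C)C)=N/OC` the forecaster thought of a methyl radical attacking the ring at C5. What happens here is an attack of a small carbon radical at a carbon of a six-membered aromatic ring. What can be read off the drawing? C1 carries the ether oxygen, C4 carries a methyl group, and C5 lies between them with its hydrogen. The bond C5-C6 forms, and in the product as drawn C4 bears the unpaired electron.

What does the ring give up, and what does it receive? The forecaster reasoned that the ring would lose its aromatic character and gain a strong carbon-carbon bond. What would the transition state look like? The forecaster pictured an early, reactant-like structure. The forecaster inferred the length of the forming C5-C6 bond from that picture.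

Would the groups around C5 matter? Attack at C5 would put unpaired spin on both ring neighbours and on the carbon para to C5. The oxygen on C1 and the methyl on C4 should then stabilise the developing radical a little. The forecaster assumed a nearly neutral methyl radical and expected little from polar effects. The forecaster judged that substituent effects would be small. The groups flanking C5 should add only a slight cost. The forecaster thought the remote ether arm and the oxime-isoxazole part might add a little attraction to the approaching radical. The forecaster concluded that the barrier would lie close to that of methyl addition to plain benzene or slightly under it.

What stands behind the numbers that answer this? A neural network potential named OrbMol v2 provided both geometries and energies. Values are gas-phase electronic energy, measured from the separate molecules.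

How high is the climb to the transition state? The calculation arrives at a barrier of 6.6 kcal/mol. The blind forecast of 7.5 kcal/mol for the barrier lies 0.9 kcal/mol over the calculated value. A single starting conformer lies behind the barrier.

And what is the balance between the two sides? The step comes out at a reaction energy of -17.1 kcal/mol, between the isolated, relaxed molecules of both sides.

What happens to the two ring bonds at C5? The computed geometries have C1-C5 of length 1.39 Å in the path's first minimum, C1-C5 measuring 1.41 Å in the transition structure and C1-C5 measuring 1.50 Å at the path's product end. The other ring bond shows a C5-C4 distance of 1.40 Å at the path's reactant end, C5-C4 measuring 1.42 Å in the transition structure and C5-C4 measuring 1.50 Å at the product end.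

One length remains to be asked about: how long is C5-C6 on the product side and at the saddle point? The optimised structures have C5-C6 measuring 1.55 Å in the path's last minimum, alongside C5-C6 measuring 2.18 Å in the transition state. The forecast of 2.28 Å for C5-C6 is 0.10 Å longer than the calculated value. The potential was built to copy ωB97M-V in def2-TZVPD. A fit to DFT on steps of this kind raised the energy of the separated reactants by four tenths of a kcal/mol.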